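Which bonds have to be made and which broken across `CC/[CH:6]=[S+:2]/[O-:8].CC(=O)[C:5]#[CH:9]>>CC[C@@H:6]1[S:2][O:8][CH:9]=[C:5]1C(C)=O`? As drawn, from left to right, this step is a 1,3-dipolar cycloaddition of a sulfine (a thiocarbonyl oxide) to an alkyne. This sulfine has two forms, and this step starts from the one with the larger group on carbon across from the oxygen; its barrier and reaction energy count from that form alone.

Two bonds form, C6-C5 and O8-C9, and none breaks. C6-S2 drops to a single bond. C5-C9 is a triple bond on the left of the arrow and a double bond on the right.

What sits at the reacting atoms of the sulfine `CC/[CH:6]=[S+:2]/[O-:8]`? C6 carries an ethyl group and one hydrogen and is joined by a double bond to S2. S2 bears the formal positive charge, and O8, bonded to S2, bears the formal negative charge.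

And at those of the alkyne `[CH:9]#[C:5]C(C)=O`? C9 is the terminal carbon and carries one hydrogen. C5 carries the acetyl group.

What does the product look like? In `CC[C@@H:6]1[S:2][O:8][CH:9]=[C:5]1C(C)=O` a five-membered ring runs C6, S2, O8, C9, C5, with no formal charge on S2 or O8. C6 is a stereocentre, drawn as a single configuration.

Barriers are told in electronic energy, at B3LYP-D3(BJ)/def2-SVP; the structures are the gas-phase ones throughout, and a solvent model is laid on them in single-point calculations; as its zero a barrier has the separated molecules. This step has a barrier of 4.4 kcal/mol in the gas phase and one of 7.9 kcal/mol in a conductor-like polarizable continuum model of acetonitrile, a shift of +3.5 kcal/mol with the change of medium. Among the steps counted for the class, 695 in all, this change of medium moves the barrier by +3.1 kcal/mol in the median; +1.5 kcal/mol to +4.2 kcal/mol covers eight of ten steps; this step belongs to those counted and lies within that span. Should a further step of the class come up, the estimate of the barrier in the conductor-like model of acetonitrile is the value in the gas phase plus 3.1 kcal/mol, the margin being 1.6 kcal/mol, the span's greatest distance from the median; that margin is on the change of medium alone; more than half of the median shift is margin here (1.6 kcal/mol of 3.1 kcal/mol): the direction carries to a further step, the size much less so. On the present step 4.4 kcal/mol plus 3.1 kcal/mol comes out at 7.5 kcal/mol; the barrier computed in the conductor-like model of acetonitrile is 7.9 kcal/mol, and that leaves 0.4 kcal/mol, inside the margin; with nothing added the gap would be 3.5 kcal/mol. A basis as small as def2-SVP describes oxidised sulfur poorly. B3LYP-D3(BJ)/def2-SVP puts this step's gas-phase barrier too low: on the same geometries ωB97M-V/def2-TZVP gives 15.6 kcal/mol.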